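Start with what is drawn in `C[CH:9](O)/[C:3](N)=[C:1](/O)[NH2:7]`. C9 carries a methyl group, a hydroxyl group and the hydrogen H9. Its neighbour C3 bears an amino group and is doubly bonded to C1. C1 in turn holds a hydroxyl group and the amino nitrogen N7, and H7 is one of the hydrogens on N7. The products are `[H]/[N:7]=[C:1](O)/[C:3](N)=[C:9](/C)O` and `[H][H]`. Reading one side against the other gives the bookkeeping. C9-H9 breaks. N7-H7 breaks. H9-H7 forms. Within the chain, C9-C3 rises to a double bond, C1-C3 drops to a single bond, and C1-N7 rises to a double bond. The reacting atoms form a ring of six atoms at the transition state.

What would one expect from these structures alone? The forecaster pictured both hydrogens leaving in one cyclic event, so it expected a path without any stop on the way. The forecaster reasoned that H7 on nitrogen should be protic. It thought that H9 should be hydridic, since C9 bears a hydroxyl group and a methyl group and is attached to the enamine carbon. The forecaster judged the bond from nitrogen to hydrogen to be the more labile one, so N7-H7 was expected to loosen before the two hydrogens join up. The forecaster argued that the step should cost energy, because two strong single bonds would be traded for one bond in dihydrogen and some extra conjugation. From that it inferred that the transition state should come late. The forecaster assumed that poor overlap of the departing hydrogens would make the climb costly, and it thought that the hydroxyl and amino groups would ease it by polarizing the hydrogens.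

Now to the calculation, with two conventions up front. For the energies, barriers are counted from the minimum at the reactant end of the path; unless something else is named they are given in electronic energy, in the gas phase, at B3LYP-D3(BJ)/def2-SVP. For the bonds, charges are IAO charges and bond orders are Wiberg bond orders in the IAO basis.

The place to begin is the start of the stretch, with an eye on the three bonds to hydrogen: 2% into the stretch of the path in which the bonds change, the electronic energy at B3LYP-D3(BJ)/def2-SVP in the gas phase stands at 29.3 kcal/mol above the minimum at the reactant end of the path; H9-H7 is 1.53 Å long (bond order 0.04), C9-H9 is 1.27 Å long (0.82), N7-H7 is 1.04 Å long (0.85).

The next thing to look at is the top of the profile, and how the same three bonds stand there. In the computed path, 38% into that stretch the energy stands at 55.5 kcal/mol; H9-H7 is 1.01 Å long (bond order 0.45), C9-H9 is 1.72 Å long (0.30), N7-H7 is 1.32 Å long (0.45). Where is the saddle point? The transition state lies at 38% of the stretch of the path in which the bonds change.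

How far has each bond come at that point? C9-H9 is further along than N7-H7 at the transition state, and N7-H7 and H9-H7 are about equally far along at the transition state. On the location of the saddle point, the blind forecast that the transition state would be late does not hold: judged by how far the bond changes have come, the transition state is central.

Where along the stretch does each of the three bonds pass its midpoint? For the bond to carbon, C9-H9 reaches half of its change at 29% of the stretch of the path in which the bonds change. For the other two, N7-H7 reaches half of its change at 39% of that stretch, and H9-H7 reaches half of its change at 40% of that stretch. The forecaster's guess that N7-H7 would be the more labile bond does not hold on this path: C9-H9 loosens first. As to the sequence, the blind forecast that N7-H7 would change before H9-H7 along the path stays open: the calculation does not settle it. The forecast that the path would run in one stage holds: along the path the bonds change in one stage.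

That leaves the height of the climb. The path's own level yields a 55.5 kcal/mol barrier in electronic energy above the minimum at the reactant end of the path at B3LYP-D3(BJ)/def2-SVP in the gas phase. A single-point energy on the same geometries comes out as a 62.7 kcal/mol barrier in electronic energy above the minimum at the reactant end of the path at ωB97M-V/def2-TZVP//B3LYP-D3(BJ)/def2-SVP in the gas phase. Regarding the height, the blind forecast of 52.0 kcal/mol for the barrier in electronic energy above the minimum at the reactant end of the path at B3LYP-D3(BJ)/def2-SVP in the gas phase lies 3.5 kcal/mol under the calculated value.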